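`COC[C@@H:9]1[CH2:5][CH:4]=[N:2]1`

The bonds to watch are C5-C9, C5-C4, N2-C9 and C4-N2, and the reaction that holds them is `COC[C@@H:9]1[CH2:5][CH:4]=[N:2]1>>COC/[CH:9]=[N:2]/[CH:4]=[CH2:5]`. C5-C9 breaks, C5-C4 rises to a double bond, N2-C9 rises to a double bond, and C4-N2 drops to a single bond. No bond forms between atoms that stood apart. The reactant holds a four-membered ring with one nitrogen in it, and the product is an open chain. C9 carries the methoxymethyl group and a hydrogen, and C5 is a methylene group that ends up as the terminal carbon of the chain. N2 then links C9 and C4, by a double bond to C9 and a single bond to C4. As drawn, from left to right, this step is a four-electron ring opening of a 1-azetine.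

On which geometries do the energies of this step stand? The saddle point and the minima on both sides were optimised at B3LYP-D3(BJ)/def2-SVP. Two other levels come in as single points on those geometries, B3LYP-D3(BJ)/6-31G(d) and ωB97X-D/def2-SVP. Energies are given in electronic energy at B3LYP-D3(BJ)/def2-SVP in the gas phase, unless something else is named, and a barrier is counted from the reactant at its lowest located minimum.

What does a change of basis set alone do to the barrier? The functional stays the same in this comparison, and the geometries stay as they were. In electronic energy in the gas phase, the change from B3LYP-D3(BJ)/def2-SVP to B3LYP-D3(BJ)/6-31G(d)//B3LYP-D3(BJ)/def2-SVP moves the barrier, counted from the reactant at its lowest located minimum, by 0.2 kcal/mol, which counts as about the same.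

What does a change of functional alone do, with the basis set kept? In electronic energy in the gas phase, the change from B3LYP-D3(BJ)/def2-SVP to ωB97X-D/def2-SVP//B3LYP-D3(BJ)/def2-SVP raises the barrier, counted from the reactant at its lowest located minimum, by 4.4 kcal/mol.

Those two answers are differences between levels, and the heights themselves are still open. How high is the barrier at each level, taken in the same order? The barrier in electronic energy above the reactant at its lowest located minimum in the gas phase, always with the saddle point and the minima on both sides as optimised at B3LYP-D3(BJ)/def2-SVP, comes to 33.0 kcal/mol at B3LYP-D3(BJ)/def2-SVP, 33.2 kcal/mol at B3LYP-D3(BJ)/6-31G(d) and 37.4 kcal/mol at ωB97X-D/def2-SVP.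

One question remains, and it concerns the whole step, from the ring to the chain. How do the two sides stand against each other at the three levels? For the step as drawn, the calculation has a reaction energy in electronic energy between the separate, relaxed molecules of the two sides at B3LYP-D3(BJ)/def2-SVP in the gas phase that comes to -8.6 kcal/mol. Next comes a reaction energy in electronic energy between the separate, relaxed molecules of the two sides at B3LYP-D3(BJ)/6-31G(d)//B3LYP-D3(BJ)/def2-SVP in the gas phase that comes to -7.8 kcal/mol. Last comes a reaction energy in electronic energy between the separate, relaxed molecules of the two sides at ωB97X-D/def2-SVP//B3LYP-D3(BJ)/def2-SVP in the gas phase that comes to -2.9 kcal/mol.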